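`Clc1ccccc1/[CH:1]=[S+:2]/[O-:9].CS[CH:8]=[CH2:6]`

Right, structures. C1 carries one hydrogen and a benzene ring with a chlorine on the ring carbon next to the point of attachment. C1 is double-bonded to S2. S2 carries the formal positive charge and holds O9, which carries the formal negative charge. So C1, S2 and O9 form a chain of three atoms. In the other molecule, C8 bears a methylthio group and is double-bonded to C6. C6 is a methylene end.

Now the whole reaction: `Clc1ccccc1/[CH:1]=[S+:2]/[O-:9].CS[CH:8]=[CH2:6]>>CS[C@H:8]1[C@H:1](c2ccccc2Cl)[S:2][O:9][CH2:6]1`. As drawn, from left to right, this step is a 1,3-dipolar cycloaddition of a sulfine (a thiocarbonyl oxide) to an alkene.

I read the changes off the drawing. Two bonds form: C1-C8 and O9-C6. C1-S2 drops to a single bond. C8-C6 drops to a single bond. The drawn product has a ring of five atoms, running C1, S2, O9, C6, C8 and back to C1. The methylthio group stays on C8, and the chlorinated benzene ring stays on C1. That makes C1 and C8 neighbours in the ring, each with its substituent, and both are drawn as stereocentres. The transition state has the exo shape, with the methylthio group as the reference group.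

Now I need numbers, and I fix the conventions. Unless something else is named, an energy here is an electronic energy at B3LYP-D3(BJ)/def2-SVP in the gas phase, and a barrier is counted from the complex of the two partners. The charges are IAO charges and the bond orders are of Wiberg's kind, in the IAO basis. The path runs in one stage.

I walk the path from the reactant end. I look at C1-C8 and O9-C6. 1% into the stretch of the path in which the bonds change, the electronic energy at B3LYP-D3(BJ)/def2-SVP in the gas phase stands at 8.1 kcal/mol above the complex of the two partners; C1-C8 is 2.72 Å long (bond order 0.05), O9-C6 is 2.51 Å long (0.07).

I want the top now. Where does the transition state lie? The transition state lies at 47% of the stretch of the path in which the bonds change. How high does it stand? The calculation finds a 19.5 kcal/mol barrier in electronic energy above the complex of the two partners at B3LYP-D3(BJ)/def2-SVP in the gas phase. Beside it stands a 27.2 kcal/mol barrier in electronic energy above the complex of the two partners at ωB97M-V/def2-TZVP//B3LYP-D3(BJ)/def2-SVP in the gas phase. How far have the two forming bonds come there? The two forming bonds have made 38% of their change in bond order at the transition state, on average: by that measure (under 40% early, over 60% late) it is early; where it lies on the way, in per cent of the stretch, is another measure.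

I read C1-C8 and O9-C6 again. 47% into the stretch of the path in which the bonds change, the electronic energy at B3LYP-D3(BJ)/def2-SVP in the gas phase stands at 19.5 kcal/mol above the complex of the two partners; C1-C8 is 2.28 Å long (bond order 0.34), O9-C6 is 2.01 Å long (0.41).

The point at 47% of that stretch is not the path's end: its energy stands 48.1 kcal/mol above the minimum at the product end of the path. For the step as a whole, the calculation gives a reaction energy in electronic energy between the minima at the two ends of the path at B3LYP-D3(BJ)/def2-SVP in the gas phase that comes to -28.6 kcal/mol.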